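Start with the bonds, and read them off this reaction: `c1ccc([C:2]2=[N:3][C@H:6](c3ccccn3)[CH2:9]2)cc1>>c1ccc([C:2](/[N:3]=[CH:6]\c2ccccn2)=[CH2:9])cc1`. C9-C6 breaks. No bond forms between atoms that were apart, and the rest of the work lies in the bonds that stay. In the drawing, C2-N3 drops to a single bond, N3-C6 rises to a double bond, and C9-C2 rises to a double bond.

The step drawn here, read from left to right, is a four-electron ring opening of a 1-azetine.

What sits on the reacting atoms? The reactant holds a four-membered ring. A phenyl group stands on C2. C6 carries a hydrogen and a pyridine ring, joined through the carbon next to the pyridine nitrogen, and C9 is a methylene group. In the product the ring is gone: C9 is a methylene end on C2, and N3 links C2 to C6.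

That leaves you with some questions. How far has C9-C6 stretched at the saddle point? How far has each bond come there? What happens to the charge on the two carbons as they part? And how high is the climb?

Take the stretch. The computed path starts with C9-C6 measuring 1.56 Å at the reactant end of the path and reaches C9-C6 measuring 2.16 Å at the transition state.

Now, how far along are the bonds? By bond order is meant the Wiberg bond order in the IAO basis, by charge the IAO charge, at B3LYP-D3(BJ)/def2-SVP. C9-C6 has made 49% of its change in bond order at the transition state, with a bond order of 0.52 for C9-C6. The neighbouring bonds show a bond order of 1.29 for C9-C2, a bond order of 1.33 for N3-C6 and a bond order of 1.50 for C2-N3.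

Where does that place the saddle point between the two ends? The transition state is central, and along the path the bonds change in one stage.

What about the charges on the two carbons? The calculation has a charge of -0.29 e on C9 at the reactant end of the path and a charge of -0.34 e on C9 at the transition state. Beside these stand a charge of 0.01 e on C6 at the reactant end of the path and a charge of 0.06 e on C6 at the transition state.

Now you can turn to energies. Unless something else is named, an energy here is a free energy (low modes after Grimme, 1 M) at ωB97M-V/def2-TZVP on geometries from B3LYP-D3(BJ)/def2-SVP in the gas phase, and a barrier is counted from the minimum at the reactant end of the path. How high is the climb, then? For this ring opening the calculation has a barrier in free energy (low modes after Grimme, 1 M) above the minimum at the reactant end of the path at ωB97M-V/def2-TZVP//B3LYP-D3(BJ)/def2-SVP in the gas phase that comes to 37.6 kcal/mol.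

And where does the step end? It closes with a reaction energy of 2.5 kcal/mol in free energy (low modes after Grimme, 1 M) between the minima at the two ends of the path at ωB97M-V/def2-TZVP//B3LYP-D3(BJ)/def2-SVP in the gas phase.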